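Which bonds have to be made and which broken? In `C/[CH:3]=[CH:1]/[CH2:7][CH2:9]/[CH:2]=[CH:6]/OC(F)(F)F` a new bond C3-C6 forms between the two outer alkene carbons, and the bond C7-C9 between the two methylene groups breaks. In the drawn structures C1-C7 rises to a double bond and C9-C2 rises to a double bond, while C3-C1 drops to a single bond and C2-C6 drops to a single bond. The result is `C[C@@H:3]([CH:1]=[CH2:7])[C@@H:6](OC(F)(F)F)[CH:2]=[CH2:9]`, in which C3 bears the methyl group, C6 bears the trifluoromethoxy group, and each of these two carbons also bears a vinyl group.

What does the saddle point look like? There the reacting atoms C3, C1, C7, C9, C2 and C6 form a ring of six atoms in a chair shape. This geometry and the minima on both sides of it were optimised at B3LYP-D3(BJ)/def2-SVP, and every other level named below is a single point on those structures.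

A sceptic now has to ask what a barrier means before quoting one. The convention is this: barriers are counted from the reactant at its lowest located minimum; unless something else is named they are given in electronic energy, in the gas phase, at B3LYP-D3(BJ)/def2-SVP.

How does the barrier of this step differ when another level is applied to this saddle point and its minima? Two other levels are at hand, and each is taken in turn from the level of the geometries. For the next hybrid with the same basis set, going from B3LYP-D3(BJ)/def2-SVP to PBE0-D3(BJ)/def2-SVP//B3LYP-D3(BJ)/def2-SVP, in electronic energy in the gas phase, raises the barrier, counted from the reactant at its lowest located minimum, by 2.2 kcal/mol. For the range-separated one, going from B3LYP-D3(BJ)/def2-SVP to ωB97X-D/def2-SVP//B3LYP-D3(BJ)/def2-SVP, in electronic energy in the gas phase, raises the barrier, counted from the reactant at its lowest located minimum, by 6.6 kcal/mol.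

How high, then, is the barrier itself at each of the three? In the same order of levels, the barrier in electronic energy above the reactant at its lowest located minimum in the gas phase, always with the saddle point and the minima on both sides as optimised at B3LYP-D3(BJ)/def2-SVP, comes to 34.1 kcal/mol at B3LYP-D3(BJ)/def2-SVP, 36.2 kcal/mol at PBE0-D3(BJ)/def2-SVP and 40.7 kcal/mol at ωB97X-D/def2-SVP.

What remains to be asked is where the product lies with respect to the reactant. At the level of the geometries the computed structures yield a reaction energy of 1.2 kcal/mol in electronic energy between the separate, relaxed molecules of the two sides at B3LYP-D3(BJ)/def2-SVP in the gas phase. The second level has a reaction energy of 1.9 kcal/mol in electronic energy between the separate, relaxed molecules of the two sides at PBE0-D3(BJ)/def2-SVP//B3LYP-D3(BJ)/def2-SVP in the gas phase. With the third comes a reaction energy of 0.9 kcal/mol in electronic energy between the separate, relaxed molecules of the two sides at ωB97X-D/def2-SVP//B3LYP-D3(BJ)/def2-SVP in the gas phase.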